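In `CC[C@@H]1[C@@H](C(=O)OC)[C@H:1]2[N:3]=[N:9][C@@H:8]1[CH:2]=[N:7]2>>CC[C@@H]1[C@@H](C(=O)OC)[CH:1]=[N:7][CH:2]=[CH:8]1.[N:9]#[N:3]` the bonds to break are C8-N9 and N3-C1, and none has to be made. The step drawn here, read from left to right, is a retro-Diels-Alder loss of dinitrogen from the bridged adduct of an azine and an alkene or allene. The reactant is a bicycle with bridgeheads C1 and C8, joined by three two-atom bridges: N3 and N9 with a double bond between them, N7 and C2 with a double bond between them, and a saturated pair of carbons. C1 bears one hydrogen, N3, N7 and the ring carbon carrying the methyl ester group. C8 bears one hydrogen, N9, C2 and the ring carbon carrying the ethyl group. C2 bears one hydrogen, and N7 bears none. Once both bonds are broken, N9-N3 is the triple bond of dinitrogen. The other product is a six-membered ring of five carbons and N7, in which C1-N7 rises to a double bond, C8-C2 rises to a double bond and N7-C2 drops to a single bond. C8 now bears no nitrogen, and C1 has N7 as its only nitrogen. One level throughout, B3LYP-D3(BJ)/def2-SVP, gas phase, geometries and harmonic frequencies included; in this class one molecule passes through the saddle point; each barrier is taken from the reactant at its lowest located minimum. To the electronic barrier is added the change in zero-point energy, the energy that a molecule's vibrations keep even at absolute zero. In electronic energy the barrier is 7.7 kcal/mol, with zero-point energy 5.7 kcal/mol: this step's correction comes to -2.0 kcal/mol. 562 steps of the class are counted: their median correction is -1.9 kcal/mol, and four of five run from -2.0 kcal/mol to -1.7 kcal/mol; this step's correction lies at the lower end of that range. Take 1.9 kcal/mol off a further step's electronic barrier to estimate its barrier with zero-point energy; of the class's counted steps at least four in five lay within the margin, 0.2 kcal/mol. The rule's answer for this step is 5.8 kcal/mol, the calculated barrier 5.7 kcal/mol; they part by 0.1 kcal/mol: inside the margin.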